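I start from the drawing: `O=[C:3]=[C:9](F)F.CC[C:1]#[C:7]C(=O)OC>>CC[C:1]1=[C:7](C(=O)OC)[C:9](F)(F)[C:3]1=O`. Two bonds have to form, C9-C7 and C3-C1. C9-C3 drops to a single bond. C1-C7 goes from triple to double. The ring in the product has four atoms. The step drawn here, read from left to right, is a [2+2] cycloaddition of a ketene with an alkyne to a cyclobutenone. Partner A is `O=[C:3]=[C:9](F)F`, which bears C3 and C9, and partner B is `CC[C:1]#[C:7]C(=O)OC`, which bears C1 and C7.

Now the groups on the reacting atoms. C3 carries the oxygen. C9 carries two fluorines. C1 carries the ethyl group. C7 carries the ester group. I have three questions. Does one new bond run ahead of the other? Which partner gives electrons? What does each partner pay to get into shape?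

I take the geometry of the saddle point. The optimised structure has 2.74 Å for C9-C7 and 1.94 Å for C3-C1 at the transition state. I hold these against C9-C7 at 1.52 Å at the product end of the path and C3-C1 at 1.51 Å. Next I want a scale for progress. Here, by bond order is meant the Wiberg bond order in the IAO basis, by charge the IAO charge, at B3LYP-D3(BJ)/def2-SVP. The saddle point carries a C3-C1 bond order of 0.36 at the transition state and a C9-C7 bond order of 0.09. C3-C1 has covered 36% of the way to its product bond order, and C9-C7 has covered 9% of the way to its product bond order. Along the path C9-C7 lags behind C3-C1. The path runs in one stage, and the transition state is early. I note that and move on.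

Next, the electrons. Which way do they travel between the partners? In the calculation, partner B has given up 0.20 e of charge at the transition state. I check the orbitals as well: the gap from the HOMO of partner B to the LUMO of partner A at B3LYP-D3(BJ)/def2-SVP, 4.6 eV, is smaller than the gap from the HOMO of partner A to the LUMO of partner B at B3LYP-D3(BJ)/def2-SVP, 5.6 eV.

Now the cost of bending each partner. Unless the sentence names something else, read every energy as enthalpy at B3LYP-D3(BJ)/def2-TZVP on geometries from B3LYP-D3(BJ)/def2-SVP in the gas phase and every barrier as measured from the complex of the two partners. For the bending itself, the electronic distortion energy of partner B at B3LYP-D3(BJ)/def2-SVP in the gas phase, 3.9 kcal/mol, is smaller than that of partner A, 15.0 kcal/mol. Against that stands an electronic interaction energy of -14.9 kcal/mol between the two distorted partners at the transition state at B3LYP-D3(BJ)/def2-SVP in the gas phase.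

How high is the climb from the complex? The calculation gives a barrier of 8.9 kcal/mol above the complex of the two partners, in enthalpy at B3LYP-D3(BJ)/def2-TZVP//B3LYP-D3(BJ)/def2-SVP in the gas phase. And where does the step end? It lands at a reaction energy of -63.5 kcal/mol between the minima at the two ends of the path, in enthalpy at B3LYP-D3(BJ)/def2-TZVP//B3LYP-D3(BJ)/def2-SVP in the gas phase.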